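A: Start from the drawing. Take the amino member, `C=[C:3]=[N:1][C:7](N)=[C:2](C)C`. N1 sits in the middle of the chain, bonded on one side to C3 and on the other side to C7. C3 carries a terminal methylene group through a second double bond. C7 is double-bonded to C2, and C2 bears two methyl groups.

B: And the product?

A: `C=[C:3]1[N:1]=[C:7](N)[C:2]1(C)C`. The ends of the chain meet: C2-C3 forms. That gives a ring of four atoms as drawn, made of C3, N1, C7 and C2. The methylene group stays outside the ring, and the two methyl groups stay on C2.

B: What about the other bonds of the chain?

A: As drawn, C7-C2 drops to a single bond, and C7-N1 rises to a double bond. The double bond between N1 and C3 becomes single on paper as well. At the transition state the reacting atoms form a ring of four atoms.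

B: Where does the series vary?

A: Only at C7, the carbon between N1 and C2. The other three reactants are `C=[C:3]=[N:1][C:7](O)=[C:2](C)C` for the hydroxy member, `C=[C:3]=[N:1][C:7](C)=[C:2](C)C` for the methyl member and `C=[C:3]=[N:1][CH:7]=[C:2](C)C` for the hydrogen member. The varied group is directly attached to one ring atom and is one bond away from C2, the carbon that makes the new bond.

B: Can the four be grouped from the drawing alone?

A: Two of them put an atom with a lone pair on C7, nitrogen or oxygen. The other two put carbon or hydrogen there. In the product that same group sits on the carbon of the new carbon-nitrogen double bond.

B: Someone was asked to rank them from the structures alone. How did the argument go?

A: The forecaster reasoned that C3 would be the electron-poor end and that C2 would act as the nucleophile. It thought that a group on C7 pushing density into the double bond to C2 should help the attack. The forecaster argued that such a group should also sit comfortably on the imine-type carbon of the product, so that the saddle point would be lowered from both sides.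

B: And the ranking that comes out of that?

A: The amino group was expected to be the strongest lone-pair donor and to give the easiest closure. The hydroxy group should donate less and come second. The methyl group was thought to be only a weak donor, giving some help compared with hydrogen. The hydrogen member would then be the hardest.

B: Before any energy, state the convention.

A: Throughout, energies are given in electronic energy at ωB97M-V/def2-TZVP//B3LYP-D3(BJ)/def2-SVP in the gas phase, unless something else is named, and a barrier is counted from the minimum at the reactant end of the path.

B: Then the ranking of the four.

A: On the barriers, the blind forecast that the barriers would rise in the order the amino member, the hydroxy member, the methyl member and the hydrogen member holds: in rising order of the barrier in electronic energy above the minimum at the reactant end of the path at ωB97M-V/def2-TZVP//B3LYP-D3(BJ)/def2-SVP in the gas phase: the amino member, 28.8 kcal/mol; the hydroxy member, 31.2 kcal/mol; the methyl member, 36.4 kcal/mol; the hydrogen member, 40.7 kcal/mol.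

B: How wide is the spread?

A: The calculation yields a range of 11.9 kcal/mol between the lowest and the highest value of the barrier in electronic energy above the minimum at the reactant end of the path at ωB97M-V/def2-TZVP//B3LYP-D3(BJ)/def2-SVP in the gas phase in the series.

B: Now the reaction energies of the four closures.

A: For the ring closure, in rising order of the reaction energy in electronic energy between the minima at the two ends of the path at ωB97M-V/def2-TZVP//B3LYP-D3(BJ)/def2-SVP in the gas phase: the amino member, -15.4 kcal/mol; the hydroxy member, -12.5 kcal/mol; the methyl member, -7.2 kcal/mol; the hydrogen member, -0.5 kcal/mol.

B: Does the reaction energy go along with the barrier here?

A: Among the four members, the reaction energy between the minima at the two ends of the path rises with the barrier in electronic energy above the minimum at the reactant end of the path at ωB97M-V/def2-TZVP//B3LYP-D3(BJ)/def2-SVP in the gas phase.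

B: Turn to the geometry of the saddle point. How long is the new bond there?

A: The optimised structures have, in rising order of the length of C2-C3 at the transition state: the hydrogen member, 2.10 Å, and the methyl member, 2.11 Å, about the same; the hydroxy member, 2.15 Å, and the amino member, 2.18 Å, about the same.

B: Does that distance go along with the barrier?

A: Among the four members, in every pair that differs in both, the lower barrier in electronic energy above the minimum at the reactant end of the path at ωB97M-V/def2-TZVP//B3LYP-D3(BJ)/def2-SVP in the gas phase goes with the longer C2-C3 distance at the transition state; in two further pairs the barrier differs though that distance does not.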